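`O=C1CC[N+:1](=[CH2:9])[N-:2]1.O=C[CH:5]=[CH2:7]`

Two new bonds have to be made here, C9-C5 and N2-C7, in `O=C1CC[N+:1](=[CH2:9])[N-:2]1.O=C[CH:5]=[CH2:7]>>O=C[C@H:5]1[CH2:9][N:1]2CCC(=O)[N:2]2[CH2:7]1`. No bond comes apart outright: C9-N1 and C5-C7 are double bonds on the left, and each drops to a single bond on the right. As drawn, from left to right, this step is a 1,3-dipolar cycloaddition of an azomethine imine to an alkene.

The first partner is built on a five-membered ring. The ring holds the carbonyl carbon, two methylene carbons, N1 and N2. N1 carries the positive formal charge and the outer methylene carbon C9, while N2 carries the negative formal charge and is bonded to the carbonyl carbon. The second partner is a short chain: a formyl group on C5, and C7 as the methylene end of the double bond. C9 has to bond to C5 and N2 to C7, so a new ring closes through N1, N2, C7, C5 and C9. The product as drawn has two fused five-membered rings. One new bond joins carbon to carbon, the other nitrogen to carbon. The methylene carbon C9 meets the carbon that bears the formyl group, and the methylene carbon C7 meets N2, the nitrogen with the negative formal charge.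

The setting, unless another is named: electronic energy, B3LYP-D3(BJ)/def2-SVP, the gas phase, with a barrier measured from the complex of the two partners. The bond orders are of Wiberg's kind, in the IAO basis.

Look at the gaps from C9 to C5 and from N2 to C7. 2% into the stretch of the path in which the bonds change, the electronic energy at B3LYP-D3(BJ)/def2-SVP in the gas phase stands at 1.6 kcal/mol above the complex of the two partners; C9-C5 is 2.87 Å long (bond order 0.05), N2-C7 is 2.42 Å long (0.13).

Where on the path does the transition state lie? The transition state lies at 40% of the stretch of the path in which the bonds change. How far have the two forming bonds come there? At the transition state the two forming bonds stand, on average, at 35% of their change in bond order; under 40% counts as early and over 60% as late, so it is early; the per cent of the stretch measures something else, the place on the way. Which of the two new bonds has come further? N2-C7 is further along than C9-C5 at the transition state.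

How high does the path stand at that point? The calculation finds a 7.3 kcal/mol barrier at B3LYP-D3(BJ)/def2-SVP in the gas phase, in electronic energy, above the complex of the two partners. Beside it stands an 8.7 kcal/mol barrier at ωB97M-V/def2-TZVP//B3LYP-D3(BJ)/def2-SVP in the gas phase, in electronic energy, above the complex of the two partners.

Do the two new bonds change together or one after the other? Along the path C9-C5 lags behind N2-C7. N2-C7 has made half of its change by 41% of the stretch of the path in which the bonds change, and C9-C5 has made half of its change by 62% of that stretch. Along the path the bonds change in one stage.

Now take C5 and C7 with their new partners again. 48% into the stretch of the path in which the bonds change, the electronic energy at B3LYP-D3(BJ)/def2-SVP in the gas phase stands at 6.2 kcal/mol above the complex of the two partners; C9-C5 is 2.36 Å long (bond order 0.33), N2-C7 is 1.79 Å long (0.64).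

The point at 48% of that stretch is not the path's end: its energy stands 37.3 kcal/mol above the minimum at the product end of the path. For the whole step the calculation finds a -31.1 kcal/mol reaction energy at B3LYP-D3(BJ)/def2-SVP in the gas phase, in electronic energy, between the minima at the two ends of the path.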